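`C[C:8](=O)[O:2]/[CH:5]=[CH:6]\[CH:4]=[N:1]\c1ccccc1>>C[C:8](=O)[N:1](c1ccccc1)/[CH:4]=[CH:6]\[CH:5]=[O:2]`

`C[C:8](=O)[O:2]/[CH:5]=[CH:6]\[CH:4]=[N:1]\c1ccc(C(F)(F)F)cc1>>C[C:8](=O)[N:1](c1ccc(C(F)(F)F)cc1)/[CH:4]=[CH:6]\[CH:5]=[O:2]`

The pair shown is made of two reactions of a single class: each time, from left to right as drawn, a 1,5-shift of an acyl group from oxygen to nitrogen.

Common to the hydrogen member and the trifluoromethyl member are an acetyl group with its carbonyl carbon C8, a chain of five atoms running O2, C5, C6, C4, N1, and an aryl ring on N1. On the left-hand side of each reaction the acetyl group forms an ester on O2: C8 is bonded to O2, O2 to C5, a double bond joins C5 and C6, a single bond joins C6 and C4, and a double bond joins C4 and N1, an imine nitrogen that carries the ring. On the right-hand side the acetyl group stands on N1, an amide nitrogen bearing C8, C4 and the ring, and the other end of the chain is an aldehyde. The bond N1-C8 forms and the bond O2-C8 breaks. Within the chain, C4-C6 and C5-O2 each rise to a double bond, while N1-C4 and C6-C5 each drop to a single bond. The one group that is changed stands on the ring carbon opposite the carbon bonded to N1: a hydrogen atom in the hydrogen member, a trifluoromethyl group in the trifluoromethyl member. It occupies that position on both sides of each reaction. That ring carbon is neither an atom whose bonds change nor next to one; it lies three ring bonds from the carbon bonded to N1.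

Both reaction energies are defined alike: the difference between the reactant and the product, each at its lowest located minimum, with the left-hand side subtracted; reactants and products keep the structures optimised at B3LYP-D3(BJ)/def2-SVP, where their harmonic frequencies are computed as well; neither the level nor the medium changes: each number is a reaction energy at B3LYP-D3(BJ)/def2-SVP in the gas phase; lower means further towards the negative; at 1.0 kcal/mol or less apart, two reaction energies are too close to call; free energy is meant at 298.15 K, with each molecule as an ideal gas at 1 atm. In electronic energy the reaction energy of the hydrogen member is -2.5 kcal/mol and that of the trifluoromethyl member -0.9 kcal/mol: a difference of 1.6 kcal/mol, and the hydrogen member lies lower. The hydrogen member's reaction energy in free energy amounts to -1.9 kcal/mol, the trifluoromethyl member's to 0.0 kcal/mol; the hydrogen member's reaction energy is the lower of the two, by 1.9 kcal/mol. The trifluoromethyl member's reaction energy less the hydrogen member's equals the energy of an exchange on paper, in which the trifluoromethyl member's reaction runs forwards and the hydrogen member's backwards. On going from electronic energy to free energy the reaction energy of the hydrogen member shifts by +0.6 kcal/mol, the one of the trifluoromethyl member by +0.9 kcal/mol; the difference between the two changes by 0.3 kcal/mol, from +1.6 kcal/mol to +1.9 kcal/mol. The count for this class covers 169 pairs built from 148 reactions: by size, reaction energies shift by 1.5 kcal/mol in the median and differences change by 0.6 kcal/mol; eight in ten differences change by no more than 1.1 kcal/mol; a lower member can be named in electronic energy in 108 pairs: in free energy the same member is lower in 98, the other in none, and the call is too close in 10; this pair is one of the pairs counted for the class. For one more pair from the class, carry the difference in electronic energy over unchanged; eight times out of ten the difference in free energy lies within 1.1 kcal/mol of that; of the 108 ranked pairs the ranking survives in 98; single reaction energies are shifted at least twice as much, 1.5 kcal/mol against 0.6 kcal/mol in the median; the accuracy of the harmonic treatment is not what these counts test. This pair: a change of 0.3 kcal/mol in the difference, within the 1.1 kcal/mol that covers eight pairs in ten; in electronic energy as in free energy, the lower reaction energy belongs to the hydrogen member.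

How often such an estimate holds was counted on some computed cases of the class; for further cases it may hold less often.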